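`CC[S@:6](=O)CC#N.C[C:8](=[O:4])[O:1][OH:7]`

Sulfur S6 of the sulfoxide `CC[S@](=O)CC#N` carries an ethyl group, a methylene bearing a cyano group, and one oxygen. The peracid `C[C:8](=[O:4])[O:1][OH:7]` has a methyl group and the carbonyl oxygen O4 on C8, and C8 is joined through O1 to O7, which holds the hydrogen H7. The reaction as drawn is `CC[S@:6](=O)CC#N.C[C:8](=[O:4])[O:1][OH:7]>>CC[S@:6](=O)(CC#N)=[O:7].C[C:8]([OH:4])=[O:1]`. As drawn, from left to right, this step is an oxidation of a sulfoxide to a sulfone by a peracid. The barrier is computed for the neutral sulfoxide and the neutral peracid in the gas phase, so it gives no rate, and this step alone does not show how a sulfoxide compares with its sulfide.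

Two bonds form and two break. O7 is the oxygen that changes partners: O7-O1 breaks, O7-H7 breaks, and the new bond S6-O7 forms. H7 ends up on the former carbonyl oxygen, where the new bond H7-O4 forms. Around C8 the two oxygens swap roles: O1-C8 rises to a double bond, and C8-O4 drops to a single bond. In the products, S6 of the sulfone `CCS(=O)(=O)CC#N` bears two oxygens, and C8 of the acid `CC(=O)O` bears a carbonyl oxygen and a hydroxyl group.

Barriers from the separated molecules, in electronic energy, in the gas phase, on geometries optimised at B3LYP-D3(BJ)/def2-SVP. The barrier of this step: 8.8 kcal/mol at B3LYP-D3(BJ)/def2-SVP; 8.9 kcal/mol at B3LYP-D3(BJ)/def2-TZVP; the move, +0.1 kcal/mol. The 44 steps of its class computed alike show +1.0 kcal/mol in the median for that change, eight of ten between +0.3 kcal/mol and +1.9 kcal/mol: this step lies under the lower end of that span. What carries over to a next step computed alike is the barrier at B3LYP-D3(BJ)/def2-SVP plus the class's median, with an allowance of 0.9 kcal/mol, as an estimate of the barrier at B3LYP-D3(BJ)/def2-TZVP: of the steps counted, eight of ten or more bear that out. Left as it stands, this step's 8.8 kcal/mol at B3LYP-D3(BJ)/def2-SVP lies 0.1 kcal/mol from its barrier at B3LYP-D3(BJ)/def2-TZVP; with the median added the sum reads 9.8 kcal/mol and misses by 0.9 kcal/mol: within the allowance; for this one step adding the median widens the miss; the allowance is the greater distance from the median to an end of the span, so a step past the end nearer the median may still lie within it. This step does not belong to the 44 steps counted.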